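`C[Si](C)(C)[CH2:5][c:8]1[n:6][o:9][c:2](=O)[o:4]1`

A trimethylsilyl group sits on the methylene carbon C5, and C5 is attached to the ring carbon C8 of the reactant `C[Si](C)(C)[CH2:5][c:8]1[n:6][o:9][c:2](=O)[o:4]1`; the products as drawn are `C[Si](C)(C)[CH2:5][N:6]=[C:8]=[O:4]` and `O=[C:2]=[O:9]`. As drawn, from left to right, this step is a loss of carbon dioxide from a dioxazolone to an isocyanate (the Lossen type). The reactant ring has five members: two carbons, one nitrogen and two oxygens. The ring nitrogen N6 carries no group outside the ring in the reactant. C2 bears a carbonyl oxygen that has no label, and its ring bonds run to O4 and O9. One bond is new on the product side: C5-N6 forms, so the methylene carbon with its trimethylsilyl group stands on nitrogen. Three bonds are gone. C5-C8 breaks, which separates the methylene carbon from the ring carbon. N6-O9 breaks, and this is the nitrogen-oxygen link of the ring. C2-O4 breaks as well, on the other flank of the carbonyl carbon. The product side holds two molecules. The isocyanate contains C5, N6, C8 and O4, with N6 placed between C5 and C8, and C8-O4 rises to a double bond. The carbon dioxide contains C2, O9 and the unlabelled oxygen of the carbonyl group, and O9-C2 rises to a double bond. The geometries, the harmonic frequencies and the energies all come from one level, B3LYP-D3(BJ)/def2-SVP in the gas phase; throughout this class one molecule becomes two; each reaction energy is the difference between the separate, relaxed molecules of the two sides: what the product side has, less what the reactant side has. This step has an electronic reaction energy of -34.4 kcal/mol; with zero-point energy it stands at -36.9 kcal/mol: a correction of -2.5 kcal/mol. Every vibration keeps some energy even at absolute zero, its zero-point energy; one molecule ends as two, so some vibrations have turned into free motion, and the product side holds less zero-point energy. Class aside, over 8,144 computed steps in which one molecule becomes two, none larger than 24 non-hydrogen atoms, -3.8 kcal/mol is the median correction, and from -5.0 kcal/mol to -2.4 kcal/mol lie four in five; a step of an unknown class can go by this: take 3.8 kcal/mol off its electronic reaction energy, give or take 1.4 kcal/mol. Narrowed to this class (256 counted steps) the median correction is -2.6 kcal/mol and four in five fall between -2.8 kcal/mol and -2.5 kcal/mol; this step's own correction lies at the upper end of that range. The finer rule puts the reaction energy with zero-point energy of a further step of the class at its electronic reaction energy less 2.6 kcal/mol, margin 0.2 kcal/mol, that range's farthest reach from its median; the margins told here describe the correction's spread, not the reaction energy's accuracy. On this step, by the count of molecules alone, -34.4 kcal/mol less 3.8 kcal/mol gives -38.2 kcal/mol, 1.3 kcal/mol from the computed -36.9 kcal/mol: inside the count's margin of 1.4 kcal/mol. The class's rule, worked likewise: -34.4 kcal/mol less 2.6 kcal/mol gives -37.0 kcal/mol, 0.1 kcal/mol from the computed -36.9 kcal/mol, inside the class's margin of 0.2 kcal/mol; here the class's rule comes nearer.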